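`C/[C:3]([CH3:6])=[C:2](\c1c(F)c(F)c(F)c(F)c1F)[CH:8]=[O:1]`

Which groups sit on or next to the reacting atoms? Two methyl groups stand on C3, and C6 is one of them; H6 is among its three hydrogens. A pentafluorophenyl ring stands on C2. The formyl group on C2 has C8 as its carbon and O1 as its oxygen. The five atoms C6, C3, C2, C8 and O1 make up one unbranched chain, with double bonds at C3-C2 and C8-O1.

What is drawn on the two sides? The reaction is `C/[C:3]([CH3:6])=[C:2](\c1c(F)c(F)c(F)c(F)c1F)[CH:8]=[O:1]>>C[C:3](=[CH2:6])/[C:2](c1c(F)c(F)c(F)c(F)c1F)=[CH:8]\[OH:1]`.

As drawn, from left to right, this step is a [1,5] sigmatropic shift of hydrogen from a methyl group, cis to the carbonyl group, to the oxygen of an enone or enal, giving a dienol.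

What is each molecule? The left side is a single molecule, the enal, with its carbonyl group at C8-O1. The right side is also a single molecule, the dienol, an isomer of the enal. It carries a hydroxyl group on C8 and a methylene end at C6.

Which bonds are new on the product side, and which are gone? The O1-H6 bond forms and the C6-H6 bond breaks. C6-C3 rises to a double bond, and C3-C2 drops to a single bond. C2-C8 rises to a double bond, and C8-O1 drops to a single bond.

How is the new double bond drawn? Across C2-C8, the product has O1 cis to C3. The pentafluorophenyl ring on C2 stands cis to the hydrogen on C8.

The geometries, the harmonic frequencies and the energies all come from one level, B3LYP-D3(BJ)/def2-SVP in the gas phase; the class is one in which one molecule becomes another; both reaction energies are taken between the reactant and the product, each at its lowest located minimum, the reactant side's energy being taken off the product side's. This step's reaction energy: 9.5 kcal/mol in electronic energy, 10.4 kcal/mol with zero-point energy; the correction is +0.9 kcal/mol. Zero-point energy is what vibrations hold even at absolute zero; the number of molecules stays the same, so no free motion is traded for vibration: the correction comes from vibrations that have grown stiffer or softer. Across all classes, over 14,077 computed steps in which one molecule becomes another (none larger than 26 non-hydrogen atoms), the median correction is 0.0 kcal/mol, four in five from -0.9 kcal/mol to +1.8 kcal/mol; for any such step of a class not counted here the electronic reaction energy stands as the estimate; margin 1.8 kcal/mol. Set apart as this class, 153 counted steps show a median correction of +0.8 kcal/mol, with +0.5 kcal/mol to +1.0 kcal/mol for four in five; the step told here stands inside that range. For a further step of the class: add 0.8 kcal/mol to its electronic reaction energy to obtain the one with zero-point energy; margin 0.3 kcal/mol, that range's farthest reach from its median; neither margin says how accurate a reaction energy is at this level: each measures the spread of the correction. Here the rule by the count of molecules leaves 9.5 kcal/mol as it stands, and the calculation gives 10.4 kcal/mol: a gap of 0.9 kcal/mol, inside that rule's margin of 1.8 kcal/mol. The class's rule, worked likewise: 9.5 kcal/mol plus 0.8 kcal/mol gives 10.3 kcal/mol, 0.1 kcal/mol from the computed 10.4 kcal/mol, inside the class's margin of 0.3 kcal/mol; of the two the class's rule lands nearer.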